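`C[CH:5](C)[CH3:6].[H]/[N:2]=[N:1]\N`

Six atoms make up the ring in which everything changes at the saddle point: N1, N2, H5, C5, C6 and H6. What has to be known before any energy is worth quoting? To begin with, what the step is. The hydrocarbon `C[CH:5](C)[CH3:6]` meets `[H]/[N:2]=[N:1]\N`, and the whole change is `C[CH:5](C)[CH3:6].[H]/[N:2]=[N:1]\N>>C[C:5](C)=[CH2:6].N[NH:1][NH2:2]`. Read off the drawn structures, two hydrogen atoms cross over. C5-H5 breaks and H5-N2 forms. C6-H6 breaks and H6-N1 forms. C5-C6 rises to a double bond, N1-N2 drops to a single bond, and what is left is `C=C(C)C` beside `NNN`.

Next, where do the geometries come from? The saddle point and the minima on both sides of it were optimised at B3LYP-D3(BJ)/def2-SVP in the gas phase; every other level named below is a single point on those structures. Then, what does a quoted energy mean here? In what follows, energies are given in electronic energy at B3LYP-D3(BJ)/def2-SVP in the gas phase, unless something else is named, and a barrier is counted from the separated molecules.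

Now the questions proper. How much does the barrier of this one step move when the level is changed and the geometries are kept? Which way does it move? The level that shares its basis set with the geometry's own comes up before the other one. The calculation gives that going from B3LYP-D3(BJ)/def2-SVP to B3LYP/def2-SVP//B3LYP-D3(BJ)/def2-SVP, in electronic energy in the gas phase, raises the barrier, counted from the separated molecules, by 5.2 kcal/mol. For the remaining level, with another basis set, the calculation gives that going from B3LYP-D3(BJ)/def2-SVP to ωB97M-V/def2-TZVP//B3LYP-D3(BJ)/def2-SVP, in electronic energy in the gas phase, raises the barrier, counted from the separated molecules, by 9.1 kcal/mol.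

A shift says nothing of the height itself, and that is the next thing to ask for. As the calculation has it, on the geometries optimised at B3LYP-D3(BJ)/def2-SVP, the saddle point's and those of the minima on both sides, the barrier in electronic energy above the separated molecules in the gas phase comes to 48.5 kcal/mol at B3LYP-D3(BJ)/def2-SVP, 53.8 kcal/mol at B3LYP/def2-SVP and 57.6 kcal/mol at ωB97M-V/def2-TZVP.

What remains open is where the products lie against the reactants. At the geometry's own level the calculation gives a reaction energy of 18.3 kcal/mol in electronic energy between the separate, relaxed molecules of the two sides at B3LYP-D3(BJ)/def2-SVP in the gas phase. Next in the same order comes a reaction energy of 17.9 kcal/mol in electronic energy between the separate, relaxed molecules of the two sides at B3LYP/def2-SVP//B3LYP-D3(BJ)/def2-SVP in the gas phase. The calculation closes the series with a reaction energy of 14.7 kcal/mol in electronic energy between the separate, relaxed molecules of the two sides at ωB97M-V/def2-TZVP//B3LYP-D3(BJ)/def2-SVP in the gas phase.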